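The forecaster thought first of a ring closure between a four-carbon unit and a two-carbon unit. The drawn structures show the pieces. Partner A is `Br[c:2]1[cH:8][cH:3][cH:5]o1`, which bears C2, C3, C5 and C8, and partner B is `[CH2:9]=[CH:4]/C(N)=[O+]/[B-](F)(F)F`, which bears C4 and C9. Partner A is a five-membered ring with one oxygen atom, in which C2 bears the bromine atom and C5 bears a hydrogen atom. In partner B, C4 carries the amide carbon, whose oxygen atom is bound to boron, and C9 is a methylene end. The whole change reads `Br[c:2]1o[cH:5][cH:3][cH:8]1.N/C(=[O+]\[B-](F)(F)F)[CH:4]=[CH2:9]>>N/C(=[O+]\[B-](F)(F)F)[C@H:4]1[C@@:2]2(Br)O[C@H:5]([CH:3]=[CH:8]2)[CH2:9]1`. C2-C4 forms and C5-C9 forms, and the oxygen atom of partner A ends as a bridge in the product `N/C(=[O+]\[B-](F)(F)F)[C@@H]1C[C@H]2C=C[C@]1(Br)O2`.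

Which of the new bonds would be the shorter one at the saddle point? The forecaster reasoned that the boron group would pull electron density out of the alkene and that the methylene end would become its most electrophilic site. It reasoned that C4 would be shielded by the group it carries. On the other side, the forecaster argued that the bromine on C2 would take up room and would pull density away by induction. The forecaster concluded that C5-C9 should be the more developed contact and that C2-C4 should trail it by a wide margin.

How high would the climb be? The forecaster reasoned that partner A would be a reluctant reactant, since it would have to give up the stabilisation of its ring. It thought that the product would be only mildly stabilised. The forecaster assumed that the two partners would already sit on each other in the complex and that part of their attraction would be spent there. The barrier it guessed was a low one for such a ring closure.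

Where on the path would the saddle point lie? The forecaster judged that one advanced bond, one beginning bond and a mild release of energy should put it in the middle.

Now the geometry. The reacting atoms form a ring of six atoms at the saddle point, in the exo arrangement, and the optimised structure carries a single imaginary frequency of 405i cm-1. For the bond at the brominated carbon, the calculation finds a C2-C4 distance of 2.57 Å at the transition state. The forecast of 2.62 Å for C2-C4 came out 0.05 Å too long, which counts as a hit.

The other contact joins the methylene end to the carbon that bears hydrogen. Here the saddle point has a C5-C9 distance of 1.87 Å. On this length, the forecast of 2.05 Å for C5-C9 came out 0.18 Å too long. At the end of the path the two bonds stand at a C2-C4 distance of 1.60 Å at the product end of the path and a C5-C9 distance of 1.56 Å.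

What moves in the imaginary mode? C5-C9 makes up 81% of the stretching of the two forming bonds in the imaginary mode, and C2-C4 makes up 19% of the stretching of the two forming bonds in the imaginary mode.

How far has the bonding itself come? A word on terms: by bond order is meant the Wiberg bond order in the IAO basis, by charge the IAO charge, at B3LYP-D3(BJ)/def2-SVP. The new bonds show a bond order of 0.58 for C5-C9 at the transition state and a bond order of 0.21 for C2-C4. Within the former ring of partner A the values are a bond order of 1.55 for C8-C3, a bond order of 1.30 for C2-C8 and a bond order of 1.21 for C3-C5. The alkene of partner B retains a bond order of 1.33 for C4-C9. In terms of progress, C5-C9 has covered 61% of the way to its product bond order, and C2-C4 has covered 23% of the way to its product bond order. On average the two forming bonds stand at 42% of their change in bond order. Concerning the place of the saddle point on the path, the blind forecast that the transition state would be central holds: this is a central transition state.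

How much charge passes between the molecules? Partner A has given up 0.27 e of charge at the transition state. The frontier orbitals give the direction, because the gap from the HOMO of partner A to the LUMO of partner B at B3LYP-D3(BJ)/def2-SVP, 3.8 eV, is smaller than the gap from the HOMO of partner B to the LUMO of partner A at B3LYP-D3(BJ)/def2-SVP, 8.7 eV.

The energies remain. As a convention, unless something else is named, an energy here is an electronic energy at ωB97M-V/def2-TZVP on geometries from B3LYP-D3(BJ)/def2-SVP in the gas phase, and a barrier is counted from the complex of the two partners. The end of the path is reached with a reaction energy of -6.5 kcal/mol in electronic energy between the minima at the two ends of the path at ωB97M-V/def2-TZVP//B3LYP-D3(BJ)/def2-SVP in the gas phase. What bending the two molecules costs is told by a decomposition from the separated molecules: the 18.0 kcal/mol of electronic energy to distort partner A, the 14.5 kcal/mol of electronic energy to distort partner B and the electronic interaction energy of -22.6 kcal/mol between them add up to the barrier of 9.9 kcal/mol in electronic energy above the separated molecules at B3LYP-D3(BJ)/def2-SVP in the gas phase. From the complex, the climb comes out as a barrier of 23.7 kcal/mol in electronic energy above the complex of the two partners at ωB97M-V/def2-TZVP//B3LYP-D3(BJ)/def2-SVP in the gas phase. The blind forecast of 13.0 kcal/mol for the barrier in electronic energy above the complex of the two partners at ωB97M-V/def2-TZVP//B3LYP-D3(BJ)/def2-SVP in the gas phase came out 10.7 kcal/mol too low.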